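Start with what sits on the reacting atoms in `CS[CH:6]=[C:1]=O.Fc1cc(F)cc([CH:2]=[O:7])c1>>CS[C@H:6]1[C:1](=O)[O:7][C@@H:2]1c1cc(F)cc(F)c1`. On the left, `CS[CH:6]=[C:1]=O` is a ketene. Its end carbon, C6, carries a methylthio group and one hydrogen, which puts a sulfur directly on a reacting carbon, with the methyl on that sulfur. The middle carbon, C1, is doubly bonded to C6 on one side and to its own oxygen on the other, and it carries no other group. The partner, `[O:7]=[CH:2]c1cc(F)cc(F)c1`, is an aldehyde. Its carbonyl carbon, C2, carries one hydrogen, the oxygen O7 and a benzene ring. O7 is bonded to C2 alone. The ring carbon attached to C2 is the atom next to the reacting centre, and the two ring positions beside it carry hydrogen. The two fluorine atoms stand meta to that ring carbon, one on each side. On the right of the arrow stands `CS[C@H]1C(=O)O[C@@H]1c1cc(F)cc(F)c1`.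

As drawn, from left to right, this step is a [2+2] cycloaddition of a ketene with a carbonyl compound to a beta-lactone.

Now for what changes, bond by bond. Two bonds form in this step. C6-C2 forms between the end carbon of the ketene and the aldehyde carbon. C1-O7 forms between the middle carbon of the ketene and the aldehyde oxygen. C6-C1 drops to a single bond, and C2-O7 drops to a single bond. The oxygen on C1 keeps its double bond and ends up as the carbonyl oxygen of the lactone.

The product has a four-membered ring of three carbons and one oxygen. Walking round it, C6 is joined to C1, C1 to O7, O7 to C2, and C2 to C6. The groups stay where they were: C6 carries the methylthio group and its hydrogen, and C2 carries the difluorinated benzene ring and its hydrogen. C6 and C2 are both drawn as stereocentres in the product, each with a defined configuration. Nothing leaves in this step: every atom of the ketene and of the aldehyde is found again in the product.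

Energies are electronic, at B3LYP-D3(BJ)/def2-SVP in the gas phase, counted from the complex of the two partners; how far a bond has come means the share made of its change in Wiberg bond order between the path's two ends. The barrier comes to 17.3 kcal/mol, the reaction energy to -23.4 kcal/mol. The saddle point has C6-C2 at 2.67 Å (bond order 0.14) and C1-O7 at 1.71 Å (bond order 0.50). 31%: so far, on the mean, the two forming bonds have come at the saddle point; over 342 steps of the class, computed alike, the median is 34%, and the middle eight tenths run from 29% to 41%: this step lies inside that span. These steps split at their median reaction energy, -30.7 kcal/mol: the more downhill half has its saddle points at a median of 32%, the other half at 36%: 4 points apart, the more downhill half the less far along, but step by step the tie is weak (a correlation of +0.33 between reaction energy and progress; under +0.50): in this class the two halves do not part clearly; this step is of the less downhill half. Beside two other classes computed alike, from the most downhill on, each with its median reaction energy and the median of how far the bonds have come at its saddle points: a 1,3-dipolar cycloaddition of a nitrile sulfide to an alkyne, 205 steps: -75.4 kcal/mol, 18%; this step's class, 342 steps: -30.7 kcal/mol, 34%; a loss of dinitrogen from a 2,5-disubstituted tetrazole to a nitrile imine, 74 steps: +20.4 kcal/mol, 68%. On a next step of this step's class allow for 7 points to either side of the class's median: eight of ten or more of its steps lie within that.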